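`C1CC1[N+:5](=[CH2:2])[O-:4].CS(=O)(=O)[C:8]#[N:6]`

A cyclopropyl ring on N5, a bare methylene at C2 and a methylsulfonyl group on C8: these are the groups at the reacting atoms in `C1CC1[N+:5](=[CH2:2])[O-:4].CS(=O)(=O)[C:8]#[N:6]>>CS(=O)(=O)[C:8]1=[N:6][CH2:2][N:5](C2CC2)[O:4]1`. The molecule on the left is a nitrone. Its nitrogen N5 carries a formal positive charge, with a double bond to C2 and a single bond to O4, and O4 carries a formal negative charge and has no other partner. The molecule on the right is methanesulfonyl cyanide, a nitrile whose carbon C8 has a triple bond to N6 and a single bond to the sulfur of the sulfonyl group. When the two molecules react, the methylene carbon of the nitrone joins the nitrile nitrogen, and C2-N6 forms. The nitrone oxygen joins the nitrile carbon, and O4-C8 forms. C2-N5 drops to a single bond, and N6-C8 goes from a triple to a double bond. The product holds a new ring of five atoms, and the formal charges on N5 and O4 are gone.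

Of this reaction's class 32 reactions are computed by us and summarised on a card (the numbers of one class's reactions, counted together); each is, as drawn, a 1,3-dipolar cycloaddition of a nitrone to a nitrile; they all pair a nitrone with a cyanoformate ester, a carbamoyl cyanide, a sulfonyl cyanide or an N,N-disubstituted cyanamide. The level is ωB97M-V/def2-TZVP//B3LYP-D3(BJ)/def2-SVP in the gas phase, the energies are electronic, and a barrier counts from the separated molecules. Eight of ten barriers of the card lie between 3.2 kcal/mol and 12.9 kcal/mol; the median is 7.8 kcal/mol. How far the median of the others carries as an estimate, the members show: left out in turn and given it, they are missed by 3.6 kcal/mol on the mean; for 19% of them it lies within two kcal/mol. Without this reaction in the count the card's median, its estimate, is 8.3 kcal/mol. This reaction's calculated barrier is 4.8 kcal/mol. The range of eight in ten of the card's barriers has this one inside it. The estimate is 3.5 kcal/mol too high; this miss is about as large as the card's mean error, 3.6 kcal/mol. At the saddle point, for C2-N6 the card's middle eight tenths run from 1.98 Å to 2.14 Å, the card's estimate is 2.06 Å, the calculated length 2.07 Å; for O4-C8 the card's middle eight tenths run from 1.76 Å to 1.98 Å, the card's estimate is 1.83 Å, the calculated length 1.79 Å.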